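`N#C[C:4]1(C#N)[CH2:5][N:6]1c1ccc(-c2c(F)c(F)c(F)c(F)c2F)cc1`

What sits on the reacting atoms? The reactant holds a three-membered ring of two carbons and one nitrogen. C4 carries two cyano groups, and C5 is a methylene end. N6 carries a phenyl ring, and that ring bears a pentafluorophenyl group at its para position.

What changes from one side to the other? The step as drawn is `N#C[C:4]1(C#N)[CH2:5][N:6]1c1ccc(-c2c(F)c(F)c(F)c(F)c2F)cc1>>N#C[C-:4](C#N)[N+:6](c1ccc(-c2c(F)c(F)c(F)c(F)c2F)cc1)=[CH2:5]`. As drawn, from left to right, this step is a ring opening of an aziridine to an azomethine ylide. The C4-C5 bond breaks and N6-C5 rises to a double bond. The drawn product carries a formal negative charge on C4 and a formal positive charge on N6, with both cyano groups still in place on C4.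

Where do the structures of the path come from? The saddle point and the minima on both sides were optimised at B3LYP-D3(BJ)/def2-SVP, and each other level here is a single point on those structures.

How high is the barrier at the level of the optimisation? What follows is electronic energy at B3LYP-D3(BJ)/def2-SVP in the gas phase wherever nothing else is named, with each barrier counted from the reactant at its lowest located minimum. For the breaking of C4-C5, the calculation gives a barrier of 24.6 kcal/mol in electronic energy above the reactant at its lowest located minimum at B3LYP-D3(BJ)/def2-SVP in the gas phase.

What do the other two levels give for this saddle point? The first of them, with its diffuse-function basis set, yields a barrier of 31.1 kcal/mol in electronic energy above the reactant at its lowest located minimum at ωB97X-D/6-311+G(d,p)//B3LYP-D3(BJ)/def2-SVP in the gas phase. The second, with its own basis set, yields a barrier of 31.2 kcal/mol in electronic energy above the reactant at its lowest located minimum at ωB97X-D/def2-TZVP//B3LYP-D3(BJ)/def2-SVP in the gas phase.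

And how do the two ends of the path stand to each other? For the aziridine and the open product, the level of the optimisation yields a -0.6 kcal/mol reaction energy in electronic energy between the separate, relaxed molecules of the two sides at B3LYP-D3(BJ)/def2-SVP in the gas phase. The next level in the same order comes to a 6.0 kcal/mol reaction energy in electronic energy between the separate, relaxed molecules of the two sides at ωB97X-D/6-311+G(d,p)//B3LYP-D3(BJ)/def2-SVP in the gas phase. The last one comes to a 5.6 kcal/mol reaction energy in electronic energy between the separate, relaxed molecules of the two sides at ωB97X-D/def2-TZVP//B3LYP-D3(BJ)/def2-SVP in the gas phase.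

How far does each barrier stand from that of the optimisation level? Taking the levels in the same order, set against B3LYP-D3(BJ)/def2-SVP, ωB97X-D/6-311+G(d,p)//B3LYP-D3(BJ)/def2-SVP raises the barrier, counted from the reactant at its lowest located minimum, by 6.5 kcal/mol, both in electronic energy in the gas phase. For the remaining level, set against B3LYP-D3(BJ)/def2-SVP, ωB97X-D/def2-TZVP//B3LYP-D3(BJ)/def2-SVP raises the barrier, counted from the reactant at its lowest located minimum, by 6.6 kcal/mol, both in electronic energy in the gas phase.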